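Step to keep in my head: `C=C[N:2]=[N+:3]=[N-:4].CCO[CH:7]=[C:9](C)C>>C=C[N:2]1[N:3]=[N:4][C@@H:7](OCC)[C:9]1(C)C`.

Read the groups off the drawing. On the azide `C=C[N:2]=[N+:3]=[N-:4]`, the inner end N2 carries a vinyl group, N3 stands in the middle and the terminal N4 carries nothing else. On the partner `CCO[CH:7]=[C:9](C)C`, C7 carries an ethoxy group and one hydrogen, while C9 carries two methyl groups and no hydrogen. N2-C9 and N4-C7 are the new bonds, so the nitrogen with the vinyl group ends up on the carbon with the two methyls, and the terminal nitrogen ends up on the carbon with the ethoxy group. C9-C7 drops to a single bond, and so does N2-N3. The drawn product has a five-membered ring made of N2, N3, N4, C7 and C9.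

The step drawn here, read from left to right, is a 1,3-dipolar cycloaddition of an azide to an alkene.

The saddle point and the minima on both sides were optimised at B3LYP-D3(BJ)/def2-SVP, and each further level below is a single point on those structures. What barrier and what reaction energy does each level give? How far does each barrier stand from the one at the geometry's own level?

Here the level is B3LYP-D3(BJ)/def2-SVP in the gas phase, energies are told in electronic energy and a barrier is measured from the separated molecules, save where something else is named. The step has a barrier of 14.9 kcal/mol at B3LYP-D3(BJ)/def2-SVP in the gas phase, in electronic energy, above the separated molecules. For the reaction as a whole, the calculation finds a reaction energy of -28.9 kcal/mol at B3LYP-D3(BJ)/def2-SVP in the gas phase, in electronic energy, between the separate, relaxed molecules of the two sides.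

Now the other levels, one change at a time. Begin by taking the dispersion term away. That leaves a barrier of 22.6 kcal/mol at B3LYP/def2-SVP//B3LYP-D3(BJ)/def2-SVP in the gas phase, in electronic energy, above the separated molecules. The two sides of the reaction are then separated by a reaction energy of -20.3 kcal/mol at B3LYP/def2-SVP//B3LYP-D3(BJ)/def2-SVP in the gas phase, in electronic energy, between the separate, relaxed molecules of the two sides. At B3LYP-D3(BJ)/def2-SVP, in electronic energy, the D3(BJ) dispersion term lowers the barrier, counted from the separated molecules, by 7.7 kcal/mol.

Next comes a different functional, with the dispersion term kept and the basis set unchanged. The step then has a barrier of 15.5 kcal/mol at PBE0-D3(BJ)/def2-SVP//B3LYP-D3(BJ)/def2-SVP in the gas phase, in electronic energy, above the separated molecules. The two sides are separated by a reaction energy of -35.9 kcal/mol at PBE0-D3(BJ)/def2-SVP//B3LYP-D3(BJ)/def2-SVP in the gas phase, in electronic energy, between the separate, relaxed molecules of the two sides. Set against B3LYP-D3(BJ)/def2-SVP, PBE0-D3(BJ)/def2-SVP//B3LYP-D3(BJ)/def2-SVP moves the barrier, counted from the separated molecules, by 0.6 kcal/mol: the two values count as about the same; both barriers are in electronic energy in the gas phase.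

Then a level that differs in functional and in basis set at once. Here the calculation returns a barrier of 25.1 kcal/mol at M06-2X/def2-TZVP//B3LYP-D3(BJ)/def2-SVP in the gas phase, in electronic energy, above the separated molecules. Its figure for the whole reaction is a reaction energy of -28.3 kcal/mol at M06-2X/def2-TZVP//B3LYP-D3(BJ)/def2-SVP in the gas phase, in electronic energy, between the separate, relaxed molecules of the two sides. Set against B3LYP-D3(BJ)/def2-SVP, M06-2X/def2-TZVP//B3LYP-D3(BJ)/def2-SVP raises the barrier, counted from the separated molecules, by 10.2 kcal/mol; both barriers are in electronic energy in the gas phase.

Last, the functional and the dispersion term of the optimisation stay, and the basis set alone changes. The step has a barrier of 14.1 kcal/mol at B3LYP-D3(BJ)/6-31G(d)//B3LYP-D3(BJ)/def2-SVP in the gas phase, in electronic energy, above the separated molecules. For the whole reaction there is a reaction energy of -29.9 kcal/mol at B3LYP-D3(BJ)/6-31G(d)//B3LYP-D3(BJ)/def2-SVP in the gas phase, in electronic energy, between the separate, relaxed molecules of the two sides. Set against B3LYP-D3(BJ)/def2-SVP, B3LYP-D3(BJ)/6-31G(d)//B3LYP-D3(BJ)/def2-SVP moves the barrier, counted from the separated molecules, by 0.8 kcal/mol: the two values count as about the same; both barriers are in electronic energy in the gas phase.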